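The forecaster could see the two drawn reactants, the drawn product, the list of bonds that change, and the shape asked for: a ring of six reacting atoms, exo, s-cis. It could see no energy, no length and no bond order of the calculation. The whole reaction is `Cl[C:7]([CH:4]=[CH2:9])=[CH2:3].CN(C)C(=O)[CH:2]=[CH2:5]>>CN(C)C(=O)[C@H:2]1[CH2:3][C:7](Cl)=[CH:4][CH2:9][CH2:5]1`. To name the molecules, partner A is `[CH2:9]=[CH:4][C:7](=[CH2:3])Cl`, which bears C3, C4, C7 and C9, and partner B is `[CH2:5]=[CH:2]C(=O)N(C)C`, which bears C2 and C5. In partner A the chlorine sits on C7, which is joined to the methylene end C3 and to C4, and C4 is joined to the other methylene end C9. In partner B the dimethylamide group sits on C2, and C5 is the free methylene end. Two new bonds close the ring: C9-C5 forms and C3-C2 forms. In the drawn structures C4-C7 rises to a double bond. C9-C4 drops to a single bond, C7-C3 drops to a single bond, and C5-C2 drops to a single bond.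

From these structures the forecaster reasoned toward the two forming lengths. It reasoned that the carbonyl of the amide would pull electron density out of the alkene of partner B. The forecaster held that C5 should be the more electrophilic carbon of that alkene. The forecaster expected the bond to C5 to be the more advanced of the two at the transition state, and it expected the bond to C2 to be the longer one. The forecaster thought that the chlorine would make C3 the more electron-rich terminus of partner A. Since C3 is paired with C2, the forecaster judged that the electronic matching should be imperfect, and it expected a moderate difference between the two lengths.

For the barrier, the forecaster argued that the nitrogen would donate back into the carbonyl, so that the amide should be a milder activator than an ester or an aldehyde. The forecaster assumed a normal-demand cycloaddition with a moderately activated partner B, and it expected the exo arrangement to push the barrier upward. As to the position of the transition state, the forecaster pictured both forming bonds as still beyond bonding distance with the pi systems already engaged. It would therefore place the transition state in the middle of the reaction coordinate.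

Now the calculation. On the course of the path, the path has a single stage. The saddle point found for it has a single imaginary frequency of 464i cm-1, and its geometry shows C9-C5 at 2.11 Å and C3-C2 at 2.41 Å at the transition state. At the other end, the calculation gives C9-C5 measuring 1.53 Å at the product end of the path and C3-C2 measuring 1.55 Å. A word on definitions is needed next: bond orders are Wiberg bond orders in the IAO basis and charges are IAO charges, at B3LYP-D3(BJ)/def2-SVP. With these, the calculation finds that the bond order of C3-C2 at the transition state, 0.28, is smaller than that of C9-C5, 0.42. Among the bonds of the former pi systems it gives a bond order of 1.33 for C4-C7 at the transition state, a bond order of 1.48 for C9-C4 and a bond order of 1.54 for C7-C3. How far has the ring closure gone? In bond order, on average the two forming bonds stand at 36% of their change in bond order. The flow of charge between the molecules is also available: partner A has given up 0.04 e of charge at the transition state.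

The energies need a convention: unless something else is named, an energy here is an electronic energy at ωB97M-V/def2-TZVP on geometries from B3LYP-D3(BJ)/def2-SVP in the gas phase, and a barrier is counted from the separated molecules. The calculation gives a barrier of 15.7 kcal/mol in electronic energy above the separated molecules at ωB97M-V/def2-TZVP//B3LYP-D3(BJ)/def2-SVP in the gas phase. For the whole reaction it gives a reaction energy of -49.0 kcal/mol in electronic energy between the separate, relaxed molecules of the two sides at ωB97M-V/def2-TZVP//B3LYP-D3(BJ)/def2-SVP in the gas phase. The calculation also takes a barrier apart into distortion and interaction: the 18.5 kcal/mol of electronic energy to distort partner A, the 8.6 kcal/mol of electronic energy to distort partner B and the electronic interaction energy of -17.7 kcal/mol between them add up to the barrier of 9.4 kcal/mol in electronic energy above the separated molecules at B3LYP-D3(BJ)/def2-SVP in the gas phase.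

The guesses can now be taken one by one. On the bond to the free methylene end of partner B: the blind forecast of 2.15 Å for C9-C5 at the transition state came out 0.04 Å too long, which counts as a hit. On the bond to the carbon that carries the dimethylamide group: the forecast of 2.30 Å for C3-C2 came out 0.11 Å too short, which counts as a hit. On the height of the climb: the blind forecast of 22.0 kcal/mol for the barrier in electronic energy above the separated molecules at ωB97M-V/def2-TZVP//B3LYP-D3(BJ)/def2-SVP in the gas phase came out 6.3 kcal/mol too high. On where the saddle point lies along the path: the blind forecast that the transition state would be central does not hold: the transition state is early.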